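The reaction as drawn, `C[C:3]#[N+:2][N-:9][C:8](c1ccc(Br)cc1)=[O:4]>>C[c:3]1[n:2][n:9][c:8](-c2ccc(Br)cc2)[o:4]1`, carries a methyl group on C3 and a para-bromophenyl group on C8. The step drawn here, read from left to right, is a ring closure of an N-acyl nitrile imine to a 1,3,4-oxadiazole.

The reactant is built on an open chain of five atoms: C3, N2, N9, C8 and O4. C3 is joined to N2 by a triple bond. N2 bears a formal positive charge and is bonded to N9, which bears a formal negative charge. N9 is bonded to C8, the carbonyl carbon, and C8 is joined to O4 by a double bond. C3 and O4 stand at the two ends of this chain, with no bond between them. The product is a neutral molecule with a five-membered ring of one oxygen, two nitrogens and two carbons. The new bond C3-O4 forms and closes that ring. C8-O4 drops to a single bond, and N9-C8 rises to a double bond. C3-N2, a triple bond in the reactant, is a double bond in the product when the ring is drawn with alternating bonds.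

Nothing was optimised in a solvent model: the gas-phase geometries are kept, and the energy in such a model is computed on them as they are; one level serves throughout, B3LYP-D3(BJ)/def2-SVP, and the energies are electronic; a barrier is counted from the reactant at its lowest located minimum. This step has a barrier of 7.1 kcal/mol in the gas phase and one of 8.6 kcal/mol in a conductor-like polarizable continuum model of acetonitrile, and the shift is +1.5 kcal/mol. Across the 134 steps counted in this class, the shift of the barrier has +1.5 kcal/mol as its median and +0.6 kcal/mol to +1.9 kcal/mol as the span of eight in ten; this step belongs to those counted and lies within that span. With a further step of the class in view, the barrier in the gas phase plus 1.5 kcal/mol serves as the estimate of the one in the conductor-like model of acetonitrile; that estimate has a margin of 0.9 kcal/mol, the span's greatest distance from the median; the margin is as wide as the shift scatters in the class and says nothing of a model's accuracy; the margin of this class is larger than half of its median shift (0.9 kcal/mol against 1.5 kcal/mol): in eight of ten counted steps the barrier shifts the same way, by +0.6 kcal/mol at one end and +1.9 kcal/mol at the other. For the step at hand, 7.1 kcal/mol plus 1.5 kcal/mol gives 8.6 kcal/mol, the very value computed in the conductor-like model of acetonitrile, to the tenth; without the 1.5 kcal/mol of the rule the gap is 1.5 kcal/mol.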